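`C[N:9]([CH:2]=[CH2:8])[N:5](C)[NH2:6]>>[H]/[N:6]=[N:5]\C.C/[N:9]=[CH:2]\[CH3:8]`

Of the bonds that form or break in this step, does the bond between the two methyl-bearing nitrogens come furthest at the transition state, or the new bond from the terminal vinyl carbon to the migrating hydrogen?

As drawn, the reactant `C[N:9]([CH:2]=[CH2:8])[N:5](C)[NH2:6]` is a chain of three nitrogens carrying a vinyl group, two methyl groups and a terminal amino group. The products are `[H]/[N:6]=[N:5]\C` and `C/[N:9]=[CH:2]\[CH3:8]`. C8-H6 forms, while N6-H6 and N5-N9 break. The reacting atoms form a ring of six atoms at the transition state. In the calculation, the product end of the path is one complex in which the product molecules lie side by side.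

Reactant end of the path, transition state, product end: in that order, the Wiberg orders (IAO basis, at B3LYP-D3(BJ)/def2-SVP) of the bonds that change: C8-H6 0.00, 0.23, 0.93; N6-H6 0.92, 0.64, 0.01; N5-N9 0.98, 0.20, 0.01; N5-N6 1.02, 1.57, 2.00; N9-C2 1.14, 1.55, 1.92; C2-C8 1.83, 1.38, 1.03.

Of the bonds that form or break, N5-N9, which breaks, has come furthest at the transition state, 80% of its change in bond order, and C8-H6, which forms, least, 25%. N5-N9 joins the central nitrogen of the chain to the nitrogen that holds the vinyl group; C8-H6 links the methylene end of the vinyl group with the hydrogen that starts on the amino group.

The IAO charges on the named atoms, at B3LYP-D3(BJ)/def2-SVP, in e, again at the reactant end of the path, the transition state and the product end: H6 0.25, 0.24, 0.16; N6 -0.45, -0.22, -0.24; N5 -0.07, -0.09, -0.06; N9 -0.11, -0.33, -0.29; C2 -0.03, 0.03, 0.06; C8 -0.40, -0.45, -0.43.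

N9 is the nitrogen bonded to a methyl group and to the vinyl carbon C2, and on the way to the transition state N9 has become more negative by 0.22 e: the largest such shift among the named atoms. N6 is the terminal amino nitrogen, whose only heavy neighbour is N5, and the largest shift toward positive charge among the named atoms on the way to the transition state is N6's: 0.23 e. By the transition state the larger part of the shift in charge on the named atoms has taken place. The Wiberg orders of an atom's own changing bonds, summed at the reactant end of the path, then at the transition state, then at the product end: N9 (N5-N9 and N9-C2): 2.12, 1.75, 1.93, with its lowest value at the transition state; N6 (N6-H6 and N5-N6): 1.94, 2.21, 2.01, with its highest value at the transition state.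

For the passage of H6 across the ring of reacting atoms the calculation gives a barrier in electronic energy above the minimum at the reactant end of the path at ωB97M-V/def2-TZVP//B3LYP-D3(BJ)/def2-SVP in the gas phase that comes to 39.6 kcal/mol.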